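The question is which bonds change between the labelled atoms in the step `CCC(=O)[C:1]1=[CH:5][CH2:3][C:4](=O)[O:6][C@H:7]1C>>CCC(=O)/[C:1]([CH:5]=[CH2:3])=[CH:7]/C.O=[C:4]=[O:6]`, and what barrier the calculation gives for it.

As drawn, C1 bears no hydrogen: it carries a propanoyl group, whose ketone carbonyl stands directly on the ring, and a ring double bond joins it to C5, which bears one hydrogen. C7, the other ring neighbour of C1, is a stereocentre bearing one hydrogen, a methyl group and the ring oxygen O6. C3 is a methylene group between C5 and C4. C4 is the carbonyl carbon of the ring ester, bonded to O6 and to its exocyclic oxygen. The ring runs C1, C5, C3, C4, O6, C7 and back to C1: six atoms, five of them carbon.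

As drawn, from left to right, this step is a retro-hetero-Diels-Alder loss of carbon dioxide from a 3,6-dihydro-2-pyranone to a diene.

Two bonds break, C3-C4 and C7-O6, and the ring opens. O6-C4 rises to a double bond, and C4 departs with both its oxygens as carbon dioxide. In the carbon chain that remains, C5-C1 drops to a single bond, while C3-C5 and C1-C7 each rise to a double bond. C3 is now a terminal methylene, C5 keeps its hydrogen, C7 keeps its methyl group and hydrogen, and C1, still bearing the propanoyl group, links the two new double bonds. No bond of the propanoyl group changes.

Counted from the reactant at its lowest located minimum: electronic energies, gas phase, geometries from B3LYP-D3(BJ)/def2-SVP throughout.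

The barrier of this step: 43.4 kcal/mol at B3LYP-D3(BJ)/def2-SVP; 40.5 kcal/mol at B3LYP-D3(BJ)/def2-TZVP; the move, -2.9 kcal/mol.

For that change the class's median is -2.9 kcal/mol over 476 steps computed alike; eight of ten lie between -3.5 kcal/mol and -2.3 kcal/mol; this step lies inside that span.

For a next step of this class computed alike: add the class's median to the barrier at B3LYP-D3(BJ)/def2-SVP and allow for 0.6 kcal/mol: so near the sum came to the barrier at B3LYP-D3(BJ)/def2-TZVP in eight of ten or more of these steps.

Held against this step: the sum, 40.5 kcal/mol, lies 0.0 kcal/mol from the barrier at B3LYP-D3(BJ)/def2-TZVP, 40.5 kcal/mol: inside the allowance. With the geometries unchanged, a better level, ωB97M-V/def2-TZVP, gives this step a barrier of 49.4 kcal/mol.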